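Two groups sit beside the reacting atoms in `CC(=O)O/[CH:1]=[CH:4]\[CH:8]=[CH2:5].CCOC(=O)[C:9]#[CH:7]>>CCOC(=O)[C:9]1=[CH:7][C@@H:1](OC(C)=O)[CH:4]=[CH:8][CH2:5]1`. An acetoxy group is attached through its oxygen to C1, one end of the chain C1, C4, C8, C5, and the other end, C5, is a methylene end. An ethyl ester group stands on C9, one carbon of the triple bond, and its partner C7 carries a hydrogen. As drawn, C1-C7 and C5-C9 form; C8-C4 rises to a double bond, while C5-C8 and C4-C1 each drop to a single bond and C7-C9 drops from a triple to a double bond. The product `CCOC(=O)C1=C[C@@H](OC(C)=O)C=CC1` has a six-membered ring that keeps the ester on a ring double bond and the acetoxy group on a saturated ring carbon.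

As drawn, from left to right, this step is a Diels-Alder reaction with an alkyne as the dienophile. Turning an acyl group about its bond to the alkyne carbon can give more than one saddle point, and only one of them is given here, so its barrier is not shown to be the lowest; in a check of twelve reactions of ester and ketone alkynes (b3lyp-d3bj with def2-svp, three starts each, one group turned) two or three were found, the next about as high as the lowest on ten.

From the structures one would expect the acetoxy oxygen to push electron density into the diene. The forecaster reasoned that the ester should draw density from the alkyne and lower its frontier orbital energy. It reasoned that this pairing should ease the barrier. The forecaster thought that a stiff triple bond must bend and that this should work against that ease. For the reaction energy, the forecaster reasoned that turning two pi bonds into two sigma bonds should be exothermic. It thought that an alkyne should release more energy than an alkene would.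

For the numbers that follow, here the level is ωB97M-V/def2-TZVP//B3LYP-D3(BJ)/def2-SVP in the gas phase, energies are told in electronic energy and a barrier is measured from the separated molecules, save where something else is named. The calculation finds a 21.1 kcal/mol barrier at ωB97M-V/def2-TZVP//B3LYP-D3(BJ)/def2-SVP in the gas phase, in electronic energy, above the separated molecules. The blind forecast of 20.0 kcal/mol for the barrier in electronic energy above the separated molecules at ωB97M-V/def2-TZVP//B3LYP-D3(BJ)/def2-SVP in the gas phase lies 1.1 kcal/mol under the calculated value and counts as a hit.

That value is the bare electronic energy, the start of a ladder of kinds of energy. Zero-point energy comes in next, with a 22.3 kcal/mol barrier at ωB97M-V/def2-TZVP//B3LYP-D3(BJ)/def2-SVP in the gas phase, in electronic energy with zero-point energy, above the separated molecules. The next rung is a 21.6 kcal/mol barrier at ωB97M-V/def2-TZVP//B3LYP-D3(BJ)/def2-SVP in the gas phase, in enthalpy, above the separated molecules. Free energy then brings a 35.8 kcal/mol barrier at ωB97M-V/def2-TZVP//B3LYP-D3(BJ)/def2-SVP in the gas phase, in free energy (harmonic, 1 atm), above the separated molecules. The treatment of low modes after Grimme gives each vibration an entropy between that of a harmonic oscillator and that of a free rotor, closer to the rotor the softer the vibration, while zero-point energy and enthalpy stay harmonic. That treatment leads to a 36.7 kcal/mol barrier at ωB97M-V/def2-TZVP//B3LYP-D3(BJ)/def2-SVP in the gas phase, in free energy (low modes after Grimme, 1 atm), above the separated molecules. Passing to the other standard state yields a 33.9 kcal/mol barrier at ωB97M-V/def2-TZVP//B3LYP-D3(BJ)/def2-SVP in the gas phase, in free energy (harmonic, 1 M), above the separated molecules. With the low modes treated as before, the same standard state yields a 34.8 kcal/mol barrier at ωB97M-V/def2-TZVP//B3LYP-D3(BJ)/def2-SVP in the gas phase, in free energy (low modes after Grimme, 1 M), above the separated molecules.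

The level of theory can be varied on its own while the geometries stay as they are. On the geometries optimised at B3LYP-D3(BJ)/def2-SVP, the saddle point's and those of the minima on both sides, the barrier in electronic energy above the separated molecules in the gas phase comes to 15.0 kcal/mol at B3LYP-D3(BJ)/def2-SVP, 21.0 kcal/mol at M06-2X/def2-TZVP, 19.5 kcal/mol at ωB97X-D/def2-SVP and 21.1 kcal/mol at ωB97M-V/def2-TZVP. Taken one at a time, set against B3LYP-D3(BJ)/def2-SVP, M06-2X/def2-TZVP//B3LYP-D3(BJ)/def2-SVP raises the barrier, counted from the separated molecules, by 6.0 kcal/mol; both barriers are in electronic energy in the gas phase. In the same comparison, set against B3LYP-D3(BJ)/def2-SVP, ωB97X-D/def2-SVP//B3LYP-D3(BJ)/def2-SVP raises the barrier, counted from the separated molecules, by 4.5 kcal/mol; both barriers are in electronic energy in the gas phase.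

What remains is where the step leads. The step ends with a reaction energy of -66.1 kcal/mol at ωB97M-V/def2-TZVP//B3LYP-D3(BJ)/def2-SVP in the gas phase, in electronic energy, between the minima at the two ends of the path. The calculation also holds a reaction energy of -64.1 kcal/mol at B3LYP-D3(BJ)/def2-SVP in the gas phase, in electronic energy, between the minima at the two ends of the path. It further holds a reaction energy of -69.8 kcal/mol at ωB97M-V/def2-TZVP//B3LYP-D3(BJ)/def2-SVP in the gas phase, in electronic energy, between the separate, relaxed molecules of the two sides. The blind forecast of -50.0 kcal/mol for the reaction energy in electronic energy between the separate, relaxed molecules of the two sides at ωB97M-V/def2-TZVP//B3LYP-D3(BJ)/def2-SVP in the gas phase lies 19.8 kcal/mol over the calculated value.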